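`O=[S:7]1CCCC1.Fc1cc(F)cc([C:1](=[O:9])[O:2][OH:6])c1`

S7 stands in a five-membered ring with four methylene carbons and bears one oxygen as its only group outside the ring. The other reactant is the peracid: C1 bears O9 by a double bond and O2 by a single bond, O2 is joined to O6, and O6 carries H6. C1 also bears a benzene ring with two fluorine atoms, each meta to C1. The step as drawn is `O=[S:7]1CCCC1.Fc1cc(F)cc([C:1](=[O:9])[O:2][OH:6])c1>>O=[S:7]1(=[O:6])CCCC1.Fc1cc(F)cc([C:1]([OH:9])=[O:2])c1`.

What changes between the two sides? S7-O6 forms, H6-O9 forms, O6-H6 breaks and O6-O2 breaks. O2-C1 rises to a double bond, and C1-O9 drops to a single bond. S7 ends with two oxygens, and the peracid ends as a carboxylic acid on the same fluorinated ring. As drawn, from left to right, this step is an oxidation of a sulfoxide to a sulfone by a peracid. The barrier is computed for the neutral sulfoxide and the neutral peracid in the gas phase, so it gives no rate, and this step alone does not show how a sulfoxide compares with its sulfide.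

Where do the structures come from? The saddle point and the minima on both sides were optimised at B3LYP-D3(BJ)/def2-SVP, and each other level here is a single point on those structures. How far does the barrier differ from one level to the next, and in which direction? Energies are given in electronic energy at B3LYP-D3(BJ)/def2-SVP in the gas phase and a barrier is counted from the complex of the two partners, unless something else is named.

Take the two single points in turn, one functional after the other. Going from B3LYP-D3(BJ)/def2-SVP to B3LYP/6-31G(d)//B3LYP-D3(BJ)/def2-SVP, in electronic energy in the gas phase, lowers the barrier, counted from the complex of the two partners, by 1.4 kcal/mol. And the second single point, where functional and basis set both differ from those of the optimisation? Going from B3LYP-D3(BJ)/def2-SVP to M06-2X/6-311+G(d,p)//B3LYP-D3(BJ)/def2-SVP, in electronic energy in the gas phase, raises the barrier, counted from the complex of the two partners, by 12.0 kcal/mol.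

With the shifts settled, how high is the barrier itself at each level? The first single point gives a 9.0 kcal/mol barrier above the complex of the two partners, in electronic energy at B3LYP/6-31G(d)//B3LYP-D3(BJ)/def2-SVP in the gas phase. The second single point gives a 22.4 kcal/mol barrier above the complex of the two partners, in electronic energy at M06-2X/6-311+G(d,p)//B3LYP-D3(BJ)/def2-SVP in the gas phase. The level of the optimisation itself gives a 10.4 kcal/mol barrier above the complex of the two partners, in electronic energy at B3LYP-D3(BJ)/def2-SVP in the gas phase.

What remains is the whole step, from the sulfoxide and the peracid to the sulfone and the acid: what do the same levels give for it? The first single point yields a reaction energy of -64.8 kcal/mol between the minima at the two ends of the path, in electronic energy at B3LYP/6-31G(d)//B3LYP-D3(BJ)/def2-SVP in the gas phase. The second single point yields a reaction energy of -68.0 kcal/mol between the minima at the two ends of the path, in electronic energy at M06-2X/6-311+G(d,p)//B3LYP-D3(BJ)/def2-SVP in the gas phase. The level of the optimisation yields a reaction energy of -65.8 kcal/mol between the minima at the two ends of the path, in electronic energy at B3LYP-D3(BJ)/def2-SVP in the gas phase. Outside that comparison, ωB97M-V/def2-TZVP, which benchmarks usually find more accurate, gives this step a reaction energy of -80.4 kcal/mol on the same geometries. M06-2X/6-311+G(d,p) puts the barriers of this class too high, and here B3LYP-D3(BJ)/def2-SVP happens to be the better guide: in the gas phase it gives this step an electronic barrier of 10.4 kcal/mol above the complex of the two partners.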